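Which bonds change in the step `COC[C:1]1(COC)[N:6]=[N:2][CH2:3][S:9]1>>COC[C-:1](COC)[S+:9]=[CH2:3].[N:6]#[N:2]`, and what stands at its reacting atoms on each side? Two methoxymethyl groups sit on C1, which carries no hydrogen; each group is joined to C1 through its methylene carbon, and the ether oxygen stands on that methylene carbon. C3 is a ring methylene carbon with two hydrogens and no further group. N2 and N6 bear neither hydrogen nor any group. The step drawn here, read from left to right, is a loss of dinitrogen from a 2,5-dihydro-1,3,4-thiadiazole to a reactive thiocarbonyl ylide, which goes on to a thiirane in the Barton-Kellogg olefination. The reactant is a neutral five-membered ring of two carbons, two nitrogens and one sulfur. Two bonds break, C3-N2 and N6-C1, and these are the two ring bonds that hold the nitrogen pair to the carbons. The nitrogen pair leaves as the product dinitrogen, and N2-N6, a double bond in the ring, is the triple bond of that neutral molecule. The other product is an open chain, the ylide, in which C3-S9 rises to a double bond. No pair of atoms unbonded in the reactant is joined on the product side. The ylide is neutral overall, with a formal positive charge on S9 and a formal negative charge on C1, the carbon with the two methoxymethyl groups, and C3 stands as its methylene end. For both reaction energies the reactant side's energy is taken off the product side's: a difference between the separate, relaxed molecules of the two sides; in this class one molecule becomes two; everything here is at B3LYP-D3(BJ)/def2-SVP in the gas phase, the geometries and harmonic frequencies too. For this step the calculation gives a reaction energy of 9.9 kcal/mol in electronic energy and of 5.3 kcal/mol with zero-point energy: its correction is -4.6 kcal/mol. Splitting one molecule into two turns some vibrations into free motion; each vibration holds zero-point energy even at absolute zero, and the product side carries less of that energy. Over all 8,144 computed steps in which one molecule becomes two, whatever their class, none larger than 24 non-hydrogen atoms, around a median of -3.8 kcal/mol, four in five of the corrections lie from -5.0 kcal/mol to -2.4 kcal/mol; for a step whose class is not counted, that gives: electronic reaction energy less 3.8 kcal/mol, margin 1.4 kcal/mol. Narrowed to this class (31 counted steps) the median correction is -4.5 kcal/mol and four in five fall between -5.0 kcal/mol and -4.2 kcal/mol; this step's own correction lies inside that range. With the class known, take 4.5 kcal/mol off a further step's electronic reaction energy to get the one with zero-point energy, with a margin of 0.5 kcal/mol, that range's farthest reach from its median; a margin here is on the correction alone, not on the reaction energy's own accuracy. Here the rule by the count of molecules yields 6.1 kcal/mol and the calculation 5.3 kcal/mol: a gap of 0.8 kcal/mol, inside that rule's margin of 1.4 kcal/mol. The class's rule on this step: 9.9 kcal/mol less 4.5 kcal/mol gives 5.4 kcal/mol, 0.1 kcal/mol from the computed 5.3 kcal/mol, inside the class's margin of 0.5 kcal/mol; here the class's rule comes nearer. B3LYP-D3(BJ)/def2-SVP puts this step's electronic reaction energy too high: on the same geometries ωB97M-V/def2-TZVP gives +5.5 kcal/mol.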